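Which bonds change in this four-membered ring compound, and how high is the barrier?

Let us read the drawing atom by atom: `Br[C@@H:7]1[CH2:5][C:2](c2ccccc2)=[N:4]1>>Br/[CH:7]=[N:4]/[C:2](c1ccccc1)=[CH2:5]`. On the left, C7 carries the bromine atom and one hydrogen, and it is a stereocentre as drawn. Next to it stands C5, a methylene group, and next to that stands C2, which carries the phenyl ring. N4 has no substituent: it is doubly bonded to C2 and singly bonded to C7, and that closes the ring. The ring is therefore made of C7, C5, C2 and N4, with one double bond in it, and the phenyl ring sits on the carbon end of that double bond.

Now look at the right-hand side. The same atoms stand in an open chain, in the row C5, C2, N4, C7. The bromine atom is still on C7 and the phenyl ring is still on C2. C5 still has its two hydrogens and C7 its one. No hydrogen has moved and nothing has left, and reactant and product are isomers. The carbon-bromine bond is untouched, and the phenyl ring is drawn unchanged on both sides.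

What separates the two structures is the bonding along the row. C5 and C7 are joined on the left and apart on the right: C5-C7 breaks. In the same step, C2-N4 drops to a single bond, and C5-C2 and N4-C7 each rise to a double bond. The ring had one double bond, and the open chain has two, with a single bond between them. C7 ends up as a doubly bonded carbon bearing bromine and hydrogen, and it is no longer a stereocentre. Each of the four ring atoms takes part in these changes.

Now for the height of the step.

No structure was relaxed in a solvent: each number there rests on single points at the gas-phase geometries and is set against the gas phase; energies are electronic, at B3LYP-D3(BJ)/def2-SVP, the barrier counted from the minimum at the reactant end of the path; 0.5 kcal/mol or less counts as about the same. For this ring opening, the calculation finds a barrier of 31.0 kcal/mol in the gas phase. In acetonitrile the conductor-like model raises the barrier by 1.2 kcal/mol and SMD raises it by 2.1 kcal/mol. In toluene the conductor-like model raises the barrier by 0.6 kcal/mol and SMD raises it by 1.4 kcal/mol. Of the two solvents in the conductor-like model, acetonitrile gives the higher barrier, by 0.6 kcal/mol. Charges are IAO charges. The labelled atoms as drawn are the ring carbons C2, C5 and C7 and the ring nitrogen N4, and at them C5-C7 breaks, C2-N4 drops to a single bond, and C5-C2 and N4-C7 each rise to a double bond. Signs aside, the labelled atoms bear about as much charge at the transition state as at the reactant end of the path. Of every 100 steps computed alike whose labelled atoms bear about as much charge, signs aside, at the transition state, acetonitrile in the conductor-like model lowers the barrier in 48, leaves it about the same in 35 and raises it in 17: this step is one of the 17 with the higher barrier; in SMD acetonitrile raises this step's barrier.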